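`C[C:5](C)=[N+:1]=[N-:6].C[C:3]#[C:4]CO`

Take the five atoms that end up in one ring: C5, N1 and N6 from the diazo compound, C3 and C4 from the alkyne. Here is the reaction as drawn: `C[C:5](C)=[N+:1]=[N-:6].C[C:3]#[C:4]CO>>C[C:5]1(C)[N:1]=[N:6][C:3](C)=[C:4]1CO`. As drawn, from left to right, this step is a 1,3-dipolar cycloaddition of a diazo compound to an alkyne.

On the left, C5 carries two methyl groups and is double-bonded to N1, which bears the positive formal charge. N6 is the terminal nitrogen and bears the negative one. In the alkyne, C3 carries a methyl group and C4 carries a hydroxymethyl group, so the two alkyne carbons differ. The drawing joins C5 to C4, the carbon with the hydroxymethyl group, and N6 to C3, the carbon with the methyl group. Those are the two bonds that form, C5-C4 and N6-C3. In the drawing, C5-N1 drops to a single bond, and C4-C3 goes from triple to double.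

On the right, N1 and N6 stand side by side in the ring, joined by a double bond, and C3 and C4 are joined by a double bond as well. C5 now has four single bonds: two to its methyl groups, one to N1 and one to C4. The formal charges are gone.

For someone planning to make this ring, the open matters are how high the climb is and where along the path its top lies. Now the terms of the calculation. The setting, unless another is named: electronic energy, B3LYP-D3(BJ)/def2-SVP, the gas phase, with a barrier measured from the complex of the two partners. Bond orders are Wiberg bond orders in the IAO basis and charges are IAO charges.

Where does the transition state lie? The transition state lies at 32% of the stretch of the path in which the bonds change. C5-C4 and N6-C3 are the bonds to read at that point. 32% into the stretch of the path in which the bonds change, the electronic energy at B3LYP-D3(BJ)/def2-SVP in the gas phase stands at 15.8 kcal/mol above the complex of the two partners; C5-C4 is 2.32 Å long (bond order 0.27), N6-C3 is 2.29 Å long (0.25).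

How high is the barrier? The climb comes out as a 15.8 kcal/mol barrier at B3LYP-D3(BJ)/def2-SVP in the gas phase, in electronic energy, above the complex of the two partners. Beside it stands a 17.2 kcal/mol barrier at ωB97M-V/def2-TZVP//B3LYP-D3(BJ)/def2-SVP in the gas phase, in electronic energy, above the complex of the two partners.

How far have the two forming bonds come at the transition state? Early or late is judged here by the bond orders: on average the two forming bonds have come 25% of their way at the transition state (early under 40%, late over 60%), which makes it early; the place on the way, in per cent of the stretch, is a second measure. The path runs in one stage.

Then the same atoms come up once more: C5 with C4, N6 with C3. 75% into the stretch of the path in which the bonds change, the electronic energy at B3LYP-D3(BJ)/def2-SVP in the gas phase stands at 12.5 kcal/mol below the complex of the two partners; C5-C4 is 1.82 Å long (bond order 0.81), N6-C3 is 1.81 Å long (0.77). At 75% of that stretch the path is not yet at its end: the energy there lies 39.1 kcal/mol above the minimum at the product end of the path. The calculation gives a reaction energy of -51.6 kcal/mol at B3LYP-D3(BJ)/def2-SVP in the gas phase, in electronic energy, between the minima at the two ends of the path.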